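Start at the reactant end, where nothing has changed yet and only the drawn structures can be trusted. One partner is `[CH:7]#[N+:1][O-:2]`, a chain of three reacting atoms: C7 carries a hydrogen, N1 bears the formal positive charge, O2 the formal negative one. The other is `CC(=O)/[CH:9]=[CH:8]/C(C)C`, an alkene in which C9 is attached to the acetyl group and C8 to the isopropyl group. The product is `CC(=O)[C@@H:9]1[O:2][N:1]=[CH:7][C@H:8]1C(C)C`, a ring of five atoms as drawn.

What has to happen to get there? C7-C8 forms and O2-C9 forms. The triple bond C7-N1 drops to a double bond. The double bond C8-C9 drops to a single bond. That much is bookkeeping, and it tells nothing about timing or cost. Three things remain open. Where along the path does the energy reach its top? How high is that top? Do the two new bonds close in one go, or one after the other?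

None of these can be asked without fixed conventions. For the energies, what follows is electronic energy at B3LYP-D3(BJ)/def2-SVP in the gas phase wherever nothing else is named, with each barrier counted from the complex of the two partners. For the bonds, the bond orders are of Wiberg's kind, in the IAO basis and the charges are IAO charges.

Now walk along the path. The thing to look at near the top of the climb is the pair of gaps between the partners, from C7 to C8 and from O2 to C9, and how much bonding each gap already holds. In the calculation, at 25% of the stretch of the path in which the bonds change the electronic energy at B3LYP-D3(BJ)/def2-SVP in the gas phase is 13.1 kcal/mol above the complex of the two partners, with C7-C8 at 2.19 Å (bond order 0.28), O2-C9 at 2.48 Å (0.15).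

Is that point the summit? Regarding its position, the transition state comes at 28% of the stretch of the path in which the bonds change. How high, then? The computed climb comes out as a 13.3 kcal/mol barrier in electronic energy above the complex of the two partners at B3LYP-D3(BJ)/def2-SVP in the gas phase. A sceptic asks whether one functional can be taken at its word, and a second treatment on the same geometry returns a 16.8 kcal/mol barrier in electronic energy above the complex of the two partners at ωB97M-V/def2-TZVP//B3LYP-D3(BJ)/def2-SVP in the gas phase.

Beyond the summit the question shifts. What matters now is whether both ends of the ring are closed, so the same two distances and their bond orders are the things to inspect again, along with the energy relative to the starting complex. Further on, at 74% of the stretch of the path in which the bonds change the electronic energy at B3LYP-D3(BJ)/def2-SVP in the gas phase is 10.6 kcal/mol below the complex of the two partners, with C7-C8 at 1.56 Å (bond order 0.92), O2-C9 at 1.97 Å (0.61).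

That leaves the question of sequence, which needs a measure taken over the whole path and not a look at single points. On that measure, C7-C8 is half changed at 38% of the stretch of the path in which the bonds change, and O2-C9 is half changed at 58% of that stretch. As for the sequence itself, along the path C7-C8 changes before O2-C9.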